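`C=C/[CH:2]=[N+:6](/C)[O-:5].FC[C:8]#[CH:1]>>C=C[C@H:2]1[N:6](C)[O:5][C:8](CF)=[CH:1]1`

`C/[N+:6]([O-:5])=[CH:2]/C1CC1.FC[C:8]#[CH:1]>>C[N:6]1[O:5][C:8](CF)=[CH:1][C@@H:2]1C1CC1`

Read from left to right, both reactions drawn here are of one class: each is a 1,3-dipolar cycloaddition of a nitrone to an alkyne.

The alkyne is the same in the vinyl member and the cyclopropyl member: a terminal triple bond between C8 and C1, with a fluoromethyl group on C8 and a hydrogen on C1. The nitrone core is the same as well. C2 is double-bonded to N6, N6 carries a methyl group and a formal positive charge, and O5 sits on N6 with a formal negative charge. In both members two bonds form: C2-C1 joins the nitrone carbon to the terminal alkyne carbon, and O5-C8 joins the nitrone oxygen to the alkyne carbon that bears the fluoromethyl group. No bond is drawn as breaking outright. C2-N6 drops to a single bond, and the C1-C8 triple bond becomes a double bond. The one change is the group on C2: a vinyl group in the vinyl member, a cyclopropyl ring in the cyclopropyl member. That group sits directly on an atom that gains a bond. Each product is a five-membered ring of O5, C8, C1, C2 and N6, with a double bond between C8 and C1, the methyl group on N6, the fluoromethyl group on C8, and the vinyl or cyclopropyl group on C2, now a stereocentre.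

No structure is optimised anew for the other kind of energy: geometries and harmonic frequencies are those of B3LYP-D3(BJ)/def2-SVP; every barrier below is computed at B3LYP-D3(BJ)/def2-SVP in the gas phase; gaps of 1.0 kcal/mol or less are left uncalled; both members' barriers are counted from the separated molecules; the zero-point-corrected energy is the electronic energy plus the zero-point energy of the harmonic vibrations. In electronic energy, the vinyl member has a barrier of 8.0 kcal/mol and the cyclopropyl member one of 5.4 kcal/mol, a gap of 2.6 kcal/mol with the cyclopropyl member as the lower. In the zero-point-corrected energy the barrier is 9.0 kcal/mol for the vinyl member and 6.4 kcal/mol for the cyclopropyl member; the cyclopropyl member's is the lower by 2.6 kcal/mol. From electronic energy to the zero-point-corrected energy the vinyl member's barrier moves by +1.0 kcal/mol and the cyclopropyl member's by +1.0 kcal/mol: taken as the cyclopropyl member's barrier less the vinyl member's, the gap is -2.6 kcal/mol before the change and after, the same to the tenth. With 334 pairs of 339 reactions of this class counted, the same change of the kind of energy moves a barrier by 1.1 kcal/mol in the median and a pair's gap by 0.1 kcal/mol, sizes without sign; eight of ten gaps move by 0.3 kcal/mol or less; 224 of the pairs have a gap that is called in electronic energy: in the zero-point-corrected energy the order is kept in 217 of these, turned round in none and too close to call in 7; the count takes in this pair too. If a further pair of this class is in question, the estimate of the gap in the zero-point-corrected energy is the gap in electronic energy, to within 0.3 kcal/mol in eight cases of ten; a barrier by itself moves by 1.1 kcal/mol in the median, at least twice as far as a gap (0.1 kcal/mol); none of these numbers says how accurate the harmonic treatment is. The gap of this pair moves by 0.0 kcal/mol, which lies within the 0.3 kcal/mol that covers eight cases of ten; the order of the two holds, with the cyclopropyl member the lower in electronic energy as in the zero-point-corrected energy.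

How often such an estimate holds was counted on some computed cases of the class; for further cases it may hold less often.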